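What can be read off before any energy is named? The step as drawn is `COC(=O)O[B:9](OC(=O)OC)[C@H:3]1[CH:4]=[CH:1][CH:8]=[CH:5]1>>COC(=O)O[B:9](OC(=O)OC)[C@@H:4]1[CH:3]=[CH:5][CH:8]=[CH:1]1`. B9 carries two carbonate groups bound through oxygen, each capped by a methyl group. On the left B9 sits on C3, the saturated carbon of a five-membered ring. C3 has C4 and C5 as ring neighbours, C4 is double-bonded to C1, and C5 is double-bonded to C8. On the right B9 sits on C4. B9-C4 forms and B9-C3 breaks. C3-C5 rises to a double bond, C1-C8 rises to a double bond, C4-C1 drops to a single bond, and C8-C5 drops to a single bond.

The step drawn here, read from left to right, is a [1,5]-sigmatropic shift of a boryl group around a cyclopentadiene ring. The molecules on the two sides of this step are the same, though atoms have changed places: the step is degenerate.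

What should such a shift cost? The forecaster pictured boron bridging C3 and C4 in the transition structure. It reasoned that the empty p orbital on boron would make this bridge easy to reach. The forecaster argued that the oxygen lone pairs would donate into that orbital and raise the barrier. It reasoned that the carbonyl groups would pull part of that donation back. And the two ends of the step? The forecaster reasoned that reactant and product were one compound. It concluded that the two should be equal in energy.

A height means nothing until one knows how it is counted. What follows is electronic energy at ωB97M-V/def2-TZVP on geometries from B3LYP-D3(BJ)/def2-SVP in the gas phase wherever nothing else is named, with each barrier counted from the reactant at its lowest located minimum. For the climb itself, the calculation gives a barrier of 8.8 kcal/mol in electronic energy above the reactant at its lowest located minimum at ωB97M-V/def2-TZVP//B3LYP-D3(BJ)/def2-SVP in the gas phase. The blind forecast of 16.0 kcal/mol for the barrier in electronic energy above the reactant at its lowest located minimum at ωB97M-V/def2-TZVP//B3LYP-D3(BJ)/def2-SVP in the gas phase lies 7.2 kcal/mol over the calculated value.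

What happens to that figure once vibration is counted? Zero-point energy is the vibrational energy that a molecule keeps in its lowest vibrational state. With that term included, the climb comes out as a barrier of 8.2 kcal/mol in electronic energy with zero-point energy above the reactant at its lowest located minimum at ωB97M-V/def2-TZVP//B3LYP-D3(BJ)/def2-SVP in the gas phase. Enthalpy is the next kind to ask about, and here the saddle point stands at a barrier of 7.8 kcal/mol in enthalpy above the reactant at its lowest located minimum at ωB97M-V/def2-TZVP//B3LYP-D3(BJ)/def2-SVP in the gas phase. Free energy comes next, with a barrier of 9.1 kcal/mol in free energy (harmonic, 1 atm) above the reactant at its lowest located minimum at ωB97M-V/def2-TZVP//B3LYP-D3(BJ)/def2-SVP in the gas phase. Can the low modes be trusted as they stand? Their other treatment brings a barrier of 8.7 kcal/mol in free energy (low modes after Grimme, 1 atm) above the reactant at its lowest located minimum at ωB97M-V/def2-TZVP//B3LYP-D3(BJ)/def2-SVP in the gas phase. The final choice is the standard state, which brings a barrier of 8.7 kcal/mol in free energy (low modes after Grimme, 1 M) above the reactant at its lowest located minimum at ωB97M-V/def2-TZVP//B3LYP-D3(BJ)/def2-SVP in the gas phase. How far does that last kind stand from the bare electronic barrier? Going from electronic energy to free energy (low modes after Grimme, 1 M) at B3LYP-D3(BJ)/def2-SVP in the gas phase moves the barrier, counted from the reactant at its lowest located minimum, by 0.1 kcal/mol, which counts as about the same.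

One question remains: where does the step lead? The path closes on a 0.3 kcal/mol reaction energy in electronic energy between the minima at the two ends of the path at ωB97M-V/def2-TZVP//B3LYP-D3(BJ)/def2-SVP in the gas phase. The geometry's own level shows a 0.3 kcal/mol reaction energy in electronic energy between the minima at the two ends of the path at B3LYP-D3(BJ)/def2-SVP in the gas phase. The calculation also finds a 0.3 kcal/mol reaction energy in electronic energy between the separate, relaxed molecules of the two sides at ωB97M-V/def2-TZVP//B3LYP-D3(BJ)/def2-SVP in the gas phase. The blind forecast of 0.0 kcal/mol for the reaction energy in electronic energy between the separate, relaxed molecules of the two sides at ωB97M-V/def2-TZVP//B3LYP-D3(BJ)/def2-SVP in the gas phase lies 0.3 kcal/mol under the calculated value and counts as a hit.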